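`C[C@@:7]1(c2ccncc2)[CH2:9][CH:2]=[N:4]1>>C/[C:7](c1ccncc1)=[N:4]\[CH:2]=[CH2:9]`

`Cc1ccc([C@@:7]2(C)[CH2:9][CH:2]=[N:4]2)cc1>>Cc1ccc(/[C:7](C)=[N:4]/[CH:2]=[CH2:9])cc1`

One class holds both reactions shown: taken from left to right as drawn, either one is a four-electron ring opening of a 1-azetine.

The 4-pyridyl member and the 4-methylphenyl member both start from the same kind of four-membered ring, with one nitrogen and three carbons in it, and both have a methyl group on the ring carbon that bears no hydrogen. That carbon is C7 and the nitrogen is N4; C2 is the carbon double-bonded to N4, and C9 is the methylene carbon linking C2 back to C7. The right-hand side of each reaction is an open chain that runs C7, N4, C2, C9. C9-C7 is gone, and that is what opens the ring. N4-C7 and C9-C2, single bonds on the left-hand side, are double bonds on the right-hand side, and C2-N4, a double bond on the left-hand side, is a single bond on the right-hand side. The one group that differs stands directly on C7, an atom whose bonds change, on both sides of each reaction: a 4-pyridyl group in the 4-pyridyl member, a 4-methylphenyl group in the 4-methylphenyl member. The para position to C7 holds the ring nitrogen in the first group and a carbon bearing a methyl group in the second.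

Only the kind of energy changes; level and medium stay B3LYP-D3(BJ)/def2-SVP and the gas phase; reaction energies are ranked with their signs, the more negative being the lower, and not ranked at 1.0 kcal/mol or less apart; neither kind of energy has structures of its own: structures and harmonic frequencies are those of B3LYP-D3(BJ)/def2-SVP; one definition serves both members: right-hand side less left-hand side, taken between the reactant and the product, each at its lowest located minimum; each free energy is that of ideal gases at 1 atm and 298.15 K.

In electronic energy, -11.7 kcal/mol is computed as the reaction energy of the 4-pyridyl member, -12.8 kcal/mol as that of the 4-methylphenyl member: the 4-methylphenyl member is lower in reaction energy by 1.1 kcal/mol.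

The reaction energies in free energy are -13.5 kcal/mol (the 4-pyridyl member) and -14.2 kcal/mol (the 4-methylphenyl member), 0.7 kcal/mol from each other: no lower member is named.

On paper, the 4-methylphenyl member's reaction forwards and the 4-pyridyl member's backwards add up to an exchange, whose energy is the 4-methylphenyl member's reaction energy less the 4-pyridyl member's.

The step from electronic energy to free energy changes the reaction energy of the 4-pyridyl member by -1.8 kcal/mol and that of the 4-methylphenyl member by -1.4 kcal/mol; the difference between the two changes by 0.4 kcal/mol, from -1.1 kcal/mol to -0.7 kcal/mol.

For this class the count runs over 313 pairs, which draw on 264 reactions: 0.4 kcal/mol is the median size of a difference's change, 1.5 kcal/mol that of a reaction energy's shift; in eight pairs out of ten the change is 1.0 kcal/mol or less; 232 pairs can be ranked in electronic energy, and in free energy the ranking is unchanged in 198, reversed in none and lost, as too close, in 34; that count includes this pair.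

Given a further pair from this class, take the difference in free energy to be its value in electronic energy: within 1.0 kcal/mol of that value eight times out of ten; of the 232 ranked pairs the ranking survives in 198; single reaction energies are shifted at least twice as much, 1.5 kcal/mol against 0.4 kcal/mol in the median; the 1.0 kcal/mol reflects how the differences scatter, not how accurate the harmonic treatment is.

In this pair the difference changes by 0.4 kcal/mol, within the rule's 1.0 kcal/mol; and a ranking is possible in electronic energy (the 4-methylphenyl member lower) but not in free energy.

How often such an estimate holds was counted on some computed cases of the class; for further cases it may hold less often.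

With the geometries unchanged, a better level, ωB97M-V/def2-TZVP, gives electronic reaction energies of -4.7 kcal/mol for the 4-pyridyl member and -5.7 kcal/mol for the 4-methylphenyl member.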